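Start with what sits on the atoms that react. The step as drawn is `[CH2:6]=[N+:5]=[N-:4].COC(=O)[C:8]#[N:2]>>COC(=O)[C:8]1=[N:2][N:4]=[N:5][CH2:6]1`. On the left, C6 of the diazo compound is a methylene end with two hydrogens and no other group, and N4 is the terminal nitrogen. In the partner, the cyano carbon C8 carries the ester group directly, while N2 stands at the end of the triple bond with no group on it. As drawn, from left to right, this step is a 1,3-dipolar cycloaddition of a diazo compound to a nitrile.

Reading the two sides against each other, C6-C8 forms and N4-N2 forms, so a ring of five atoms closes. C6-N5 drops to a single bond. C8-N2 is drawn triple in the reactant and double in the product.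

A chemist planning this step asks how high the barrier is, but which figure deserves that name? Is it the bare electronic energy, or a figure with vibrations and a standard state worked in? And how far does the figure move when the method changes?

To fix the ground rules, the level is ωB97M-V/def2-TZVP//B3LYP-D3(BJ)/def2-SVP in the gas phase and the energies are given in electronic energy, unless something else is named; a barrier is counted from the separated molecules. The calculation finds a barrier of 15.1 kcal/mol in electronic energy above the separated molecules at ωB97M-V/def2-TZVP//B3LYP-D3(BJ)/def2-SVP in the gas phase.

Zero-point energy is the vibrational energy that a molecule keeps even at absolute zero. With it counted, the step has a barrier of 16.9 kcal/mol in electronic energy with zero-point energy above the separated molecules at ωB97M-V/def2-TZVP//B3LYP-D3(BJ)/def2-SVP in the gas phase. Enthalpy comes next, and here the step shows a barrier of 16.0 kcal/mol in enthalpy above the separated molecules at ωB97M-V/def2-TZVP//B3LYP-D3(BJ)/def2-SVP in the gas phase.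

Free energy is the next stop on the way, where the step has a barrier of 27.9 kcal/mol in free energy (harmonic, 1 atm) above the separated molecules at ωB97M-V/def2-TZVP//B3LYP-D3(BJ)/def2-SVP in the gas phase. A different handling of the low modes gives a barrier of 28.5 kcal/mol in free energy (low modes after Grimme, 1 atm) above the separated molecules at ωB97M-V/def2-TZVP//B3LYP-D3(BJ)/def2-SVP in the gas phase. What happens when the standard state changes? The harmonic treatment then gives a barrier of 26.0 kcal/mol in free energy (harmonic, 1 M) above the separated molecules at ωB97M-V/def2-TZVP//B3LYP-D3(BJ)/def2-SVP in the gas phase. The treatment of the low modes after Grimme gives a barrier of 26.6 kcal/mol in free energy (low modes after Grimme, 1 M) above the separated molecules at ωB97M-V/def2-TZVP//B3LYP-D3(BJ)/def2-SVP in the gas phase.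

Now keep the structures and change the method instead. Across the methods, the barrier in electronic energy above the separated molecules in the gas phase, always with the saddle point and the minima on both sides as optimised at B3LYP-D3(BJ)/def2-SVP, comes to 11.3 kcal/mol at B3LYP-D3(BJ)/def2-SVP, 14.1 kcal/mol at B3LYP/6-31G(d), 14.7 kcal/mol at ωB97X-D/6-311+G(d,p) and 15.1 kcal/mol at ωB97M-V/def2-TZVP.

Two of these methods can be read directly against the one that produced the geometries. Set against B3LYP-D3(BJ)/def2-SVP, B3LYP/6-31G(d)//B3LYP-D3(BJ)/def2-SVP raises the barrier, counted from the separated molecules, by 2.8 kcal/mol, both in electronic energy in the gas phase. Likewise, set against B3LYP-D3(BJ)/def2-SVP, ωB97X-D/6-311+G(d,p)//B3LYP-D3(BJ)/def2-SVP raises the barrier, counted from the separated molecules, by 3.4 kcal/mol, both in electronic energy in the gas phase.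

Where does the step lead, once the ring `COC(=O)C1=NN=NC1` has closed? The geometry method assigns a reaction energy of -11.9 kcal/mol in electronic energy between the minima at the two ends of the path at B3LYP-D3(BJ)/def2-SVP in the gas phase. The step ends with a reaction energy of -16.6 kcal/mol in electronic energy between the minima at the two ends of the path at ωB97M-V/def2-TZVP//B3LYP-D3(BJ)/def2-SVP in the gas phase.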